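Look at the groups around the reacting atoms in `O=[C:8]=[CH:9]F.CC(Cl)=[C:1]=[O:5]>>C/C(Cl)=[C:1]1\[C@H:9](F)[C:8](=O)[O:5]1`. C9 carries a fluorine and a hydrogen, and its neighbour C8 carries a doubly bonded oxygen; C1 carries the doubly bonded oxygen O5, and the carbon next to C1 carries a chlorine and a methyl group. The step drawn here, read from left to right, is a [2+2] cycloaddition of two ketenes to a 4-alkylidene beta-lactone (the diketene type).

Which molecule is which? You have two ketenes here, each with a central carbon between two double bonds. In the fluorinated ketene, `O=[C:8]=[CH:9]F`, the chain runs from the oxygen through C8 to C9, and C8 is the central carbon. In the other ketene, `CC(Cl)=[C:1]=[O:5]`, the chain runs from O5 through C1 to the carbon with the chlorine and the methyl group, and C1 is the central carbon.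

Now, which atoms are joined? Take the labels one pair at a time. C9 of the fluorinated ketene bonds to C1 of its partner, so C9-C1 forms. C8 bonds to O5, so C8-O5 forms. That makes two new bonds, one between two carbons and one between a carbon and an oxygen. And what happens to the double bonds at those atoms? C9-C8 drops to a single bond, and C1-O5 drops to a single bond.

What is new in the product, `C/C(Cl)=[C:1]1/[O:5][C:8](=O)[C@H:9]1F`? It has a four-membered ring of C1, C9, C8 and O5. Within that ring, C8 bears its carbonyl oxygen, C9 bears the fluorine and the hydrogen, and C1 bears an exocyclic double bond to the carbon with the chlorine and the methyl group. The drawn product specifies one configuration at C9 and one arrangement about that exocyclic double bond.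

Electronic energies in the gas phase, barriers from the separated molecules; both levels on geometries from B3LYP-D3(BJ)/def2-SVP. The barrier of this step: 15.2 kcal/mol at B3LYP-D3(BJ)/def2-SVP; 17.4 kcal/mol at B3LYP-D3(BJ)/def2-TZVP; the move, +2.2 kcal/mol. Its class, 266 steps computed alike, has a median of +2.5 kcal/mol for that change, with eight of ten from +1.2 kcal/mol to +3.4 kcal/mol: this step lies inside that span. A next step of this class computed alike: its barrier at B3LYP-D3(BJ)/def2-SVP plus the class's median, give or take 1.3 kcal/mol, is what to expect at B3LYP-D3(BJ)/def2-TZVP: it held in eight of ten or more of these steps. On this step itself 15.2 kcal/mol with the median added gives 17.7 kcal/mol, 0.3 kcal/mol from the 17.4 kcal/mol at B3LYP-D3(BJ)/def2-TZVP: within that allowance.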